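Two starting structures to keep apart, each drawn with its product: `[H]/[N:7]=[C:10](\C)CO[CH:5]=O>>C[CH:10]1CO[C:5](=O)[NH:7]1` is the first reaction and `C[C:6](=O)[C@H:4](C)C[C:8](C)=[CH2:12]>>C[C:6](=O)[CH2:12][C@:8]1(C)C[C@H:4]1C` is the second reaction.

Start on the left of the first reaction. A methyl group sits on C10, C10 carries a double bond to N7, and the chain runs on through a methylene to an ester oxygen, which sits on C5. C5 is a formyl carbon: it has its carbonyl oxygen and H5. So one end of the chain is a formate ester and the other end is an imine whose nitrogen bears its own hydrogen. Note to self: N7 and C5 stand at opposite ends of the chain, with C10, the methylene and the ester oxygen between them. Bonds to hydrogen sit on N7, on the methyl, on the methylene and on C5.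

Now what changes. H5 leaves C5 and ends up on C10: C5-H5 breaks and C10-H5 forms. N7-C5 forms, and C10-N7 drops to a single bond. The atoms at work are C10, H5, C5 and N7, and the calculation has them as a ring of four atoms at the transition state. Right of the arrow stands a ring of five atoms: C10, the methylene, the ester oxygen, C5 and N7. C5 keeps its carbonyl oxygen and now bears N7 and the ring oxygen. That is a cyclic carbamate. C10 is now a saturated carbon with the former H5, the methyl, the methylene and N7 on it, and N7 keeps its own hydrogen. The formyl group and the imine are gone.

Over to the second reaction. On its left stands a ketone: a methyl and C4 sit on the carbonyl carbon C6. C4 is drawn as a stereocentre, with a methyl, its hydrogen and a methylene on it. That methylene leads to C8, which bears a methyl and a double bond to the terminal carbon C12. So the chain has a ketone at one end and an alkene at the other, and note to self again: C6 and C12 stand at opposite ends. Bonds to hydrogen sit on the methyl groups, on the methylene between C4 and C8, on C4 and on C12.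

Here the acetyl group, C6 with its methyl and its carbonyl oxygen, moves from C4 to C12: C4-C6 breaks and C6-C12 forms. C4-C8 forms as well, and C8-C12 drops to a single bond. The atoms at work are C4, C6, C12 and C8, and again the calculation has a ring of four atoms at the transition state. None of the four is a hydrogen. Right of the arrow stands a ring of three atoms: C4, C8 and the methylene that linked them on the left. That cyclopropane carries a methyl on C4, a methyl on C8, and on C8 also the new arm, C12 as a methylene with the ketone behind it. C4 and C8 are both drawn as stereocentres there. The ketone stays; C6 now sits on C12 where it sat on C4. The alkene is gone.

Side by side, the two drawings share a plan. In each, a single bond at one end of the chain opens, and its two atoms add across a double bond at the other end, one atom to each end of that double bond. In each, a new ring closes. They part in plenty of ways: the double bond joins carbon to nitrogen in the first reaction and carbon to carbon in the second reaction, the ring holds five atoms in one and three in the other, and the first reaction turns an ester into a carbamate while the second reaction carries its ketone through.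

With a hydrogen moving in one drawing and an acetyl group in the other, one or more of the bonds that form or break in the first reaction end at a hydrogen atom, in the second reaction none does; both start from one molecule and end as one; the two are paired because their electronic barriers lie within 5.0 kcal/mol, their heavy atoms within three, they share no molecule and are not of one class.

All barriers here stand at ωB97M-V/def2-TZVP on geometries from B3LYP-D3(BJ)/def2-SVP in the gas phase; each barrier is counted from the minimum at the reactant end of the path.

Temperature 298.15 K; zero-point and thermal terms from a frequency calculation at B3LYP-D3(BJ)/def2-SVP.

From electronic energy to free energy, the first reaction's barrier in kcal/mol reads 70.2 (electronic energy), 67.4 (zero-point energy added), 66.5 (enthalpy), 68.8 (free energy, harmonic, 1 atm), 68.5 (free energy, low modes after Grimme, 1 M).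

The second reaction's barrier in kcal/mol: electronic energy 68.5; with zero-point energy 66.9; enthalpy 66.0; free energy (harmonic, 1 atm) 68.8; free energy (low modes after Grimme, 1 M) 68.3.

Moving the standard state from 1 atm to 1 M leaves both free-energy barriers as they are: in each reaction one species goes in and one saddle point comes out.

The low modes' treatment after Grimme moves the first reaction's barrier by about -0.4 and the second's by about -0.5 kcal/mol in the last step, apart from the standard state.

In electronic energy the first reaction's barrier is the higher by 1.7 kcal/mol; in free energy (low modes after Grimme, 1 M) the two lie within 1.0 kcal/mol of each other: the gap has closed to within that mark.

Step by step, the first reaction's barrier less the second's changes by -1.2 with zero-point energy, by 0.0 on the way to enthalpy, by -0.5 on the way to free energy and by +0.2 kcal/mol in the last step: together -1.5 kcal/mol, from +1.7 kcal/mol in electronic energy to +0.2 kcal/mol in free energy (low modes after Grimme, 1 M); a plus raises the first reaction's barrier against the second's.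

No other step moves the gap as far as zero-point energy does; among pairs of this kind (a hydrogen at the changing bonds in one reaction alone; both from one molecule to one) chosen as this one is, computed alike, in which one step leads at all, it is that step in 74 of every 100.

Adding zero-point energy moves the first reaction's barrier by -2.8 and the second reaction's by -1.6 kcal/mol: the first reaction's step is the lower.

C5-H5 sits at the formate end of the chain, on the carbon that also carries the carbonyl oxygen and the ester oxygen.

Before anything changes the first reaction has seven bonds to hydrogen as drawn, the second fourteen.

The first reaction has seven modes above 2,500 cm-1 in the reactant and six at the saddle point; the second has fourteen and fourteen; in both the first count equals the number of bonds to hydrogen atoms; C5-H5, the one bond to hydrogen that breaks in the first reaction, stands beside one such mode that is missing at its saddle point; the second reaction has no bond to hydrogen that breaks and keeps every such mode.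

Of the two zero-point steps the modes above 2,500 cm-1 give -4.0 in the first reaction and -0.7 kcal/mol in the second, the lower in the first reaction; all other modes together give +1.2 in the first and -0.9 kcal/mol in the second.

In this pair, as in 79 of 100 of its kind, the lower zero-point step is that of the reaction with a hydrogen among the atoms whose bonds form or break; here every pair of the kind is counted, whichever step leads, and only the two zero-point steps are compared.

The modes above 2,500 cm-1 are the stretches of the bonds to hydrogen; in the first reaction the hydrogen whose bond breaks has no such stretch at the saddle point, and that stretch's zero-point energy comes off the barrier; all other modes together close again 2.1 kcal/mol of the gap of 3.3 kcal/mol that the modes above 2,500 cm-1 put between the two zero-point steps.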